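Which bonds have to be made and broken in `[CH:1]#[N+:4][NH-:5].COC(OC)[CH:8]=[CH2:7]>>COC(OC)[C@H:8]1[NH:5][N:4]=[CH:1][CH2:7]1`? The step drawn here, read from left to right, is a 1,3-dipolar cycloaddition of a nitrile imine to an alkene.

Two bonds form, C1-C7 and N5-C8, and none of the drawn bonds breaks outright. C1-N4 drops from a triple to a double bond, and C7-C8 drops from a double to a single bond.

What does the first molecule bring? `[CH:1]#[N+:4][NH-:5]` is a chain of three heavy atoms, C1, N4 and N5. C1 carries one hydrogen and is triply bonded to N4. N4 bears a formal positive charge and no hydrogen. N5 bears a formal negative charge and one hydrogen. The chain carries no substituent other than these two hydrogens.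

What does the second molecule bring? `COC(OC)[CH:8]=[CH2:7]` has its double bond between C7 and C8. C7 is the methylene end, with two hydrogens. C8 carries one hydrogen and a dimethoxymethyl group, that is, one unlabelled carbon bearing a hydrogen and two methoxy groups. None of the bonds inside that group changes in this step.

Which end of the chain meets which end of the alkene? The carbon end of the chain, C1, bonds to the methylene end, C7. The nitrogen end, N5, bonds to C8, the alkene carbon with the substituent.

What is new in the product? `COC(OC)[C@H:8]1[NH:5][N:4]=[CH:1][CH2:7]1` has a five-membered ring of C1, C7, C8, N5 and N4, with no formal charges. Its one double bond joins C1 and N4, C7 is a ring methylene, N5 is a ring nitrogen with its hydrogen, and C8 is a stereocentre bearing the dimethoxymethyl group.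

Gas phase, electronic energies, barriers from the complex of the two partners; the geometries come from B3LYP-D3(BJ)/def2-SVP. Counted from the separated molecules this step's barrier at B3LYP/def2-SVP is 7.8 kcal/mol: the two first bind to a complex 5.3 kcal/mol below them, and it is from that complex that the climb to the saddle point starts; so the barriers here count from it. One caution: in a basis of this size each partner borrows the other's basis functions once the two are close, which lowers the complex and the transition state by a few kcal/mol against the separated molecules (basis-set superposition).

13.1 kcal/mol at B3LYP/def2-SVP, 11.0 kcal/mol at B3LYP-D3(BJ)/def2-SVP: this step's barrier moves by -2.1 kcal/mol between the two. Eight of ten of the 285 steps of its class computed alike show a move between -3.2 kcal/mol and -1.2 kcal/mol, with a median of -2.2 kcal/mol: this step lies inside that span. Add the class's median to a barrier at B3LYP/def2-SVP: in eight of ten or more of these steps the sum lay within 1.0 kcal/mol of the barrier at B3LYP-D3(BJ)/def2-SVP; on a next step of the class allow for as much. This step's own sum, 10.9 kcal/mol, misses its barrier at B3LYP-D3(BJ)/def2-SVP by 0.1 kcal/mol: within the allowance; without the median added the miss is 2.1 kcal/mol; this step is itself among the 285 steps counted.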